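The question: how does the open chain close to the ring in `C[C:1](=[C:9](\C)N)/[C:4](N)=[CH:5]\C>>C[C:1]1=[C:4](N)[CH:5](C)[C:9]1(C)N`, and where on the path does the transition state lie?

Answer. At the reactant end of the path stands `C[C:1](=[C:9](\C)N)/[C:4](N)=[CH:5]\C`, built on a chain of four carbons in the order C9, C1, C4, C5. C1-C9 and C4-C5 are drawn as double bonds, and the link between C1 and C4 is drawn as a single bond. C9 carries a methyl group and an amino group. C1 carries a methyl group. C4 carries an amino group. C5 carries a methyl group and a hydrogen. The two ends of the chain are therefore C9 and C5.

At the other end of the path stands `C[C:1]1=[C:4](N)[CH:5](C)[C:9]1(C)N`. A four-membered ring is drawn there, with C1, C4, C5 and C9 as its members. Each substituent stays on the carbon that held it in the open chain.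

Setting the two drawings side by side gives the list of changes. C9-C5 forms as a new bond. C4-C5 drops to a single bond. C1-C9 drops to a single bond. C4-C1 rises to a double bond. One bond forms and none breaks, and the count of carbon-carbon double bonds in the drawing goes from two to one.

The drawings leave several things open. Does the path pass through one stage or through several? Where on the path does the transition state lie? How high is it? At which point does the new bond reach half of its change?

Two conventions govern the numbers. What follows is electronic energy at B3LYP-D3(BJ)/def2-SVP in the gas phase wherever nothing else is named, with each barrier counted from the minimum at the reactant end of the path. In the same way, by bond order is meant the Wiberg bond order in the IAO basis, by charge the IAO charge.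

The pair of atoms to watch along the way is the pair of chain ends, C9 and C5. Take a point on the climb and read the distance between them. 25% into the stretch of the path in which the bonds change, the electronic energy at B3LYP-D3(BJ)/def2-SVP in the gas phase stands at 33.0 kcal/mol above the minimum at the reactant end of the path; C9-C5 is 2.72 Å long (bond order 0.12).

The next place to look is the top of the climb. The transition state comes at 60% of the stretch of the path in which the bonds change, and judged by how far the bond changes have come, the transition state is central. The calculation finds a barrier of 45.6 kcal/mol in electronic energy above the minimum at the reactant end of the path at B3LYP-D3(BJ)/def2-SVP in the gas phase. Right beside it stands a barrier of 48.9 kcal/mol in electronic energy above the minimum at the reactant end of the path at ωB97M-V/def2-TZVP//B3LYP-D3(BJ)/def2-SVP in the gas phase.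

That leaves the new bond itself and the form of the whole path. C9-C5 reaches half of its change at 62% of the stretch of the path in which the bonds change. As for the stages, the path has a single stage.

Past the top, the same two carbons are again the atoms to read, now on the far side of the transition state. 77% into the stretch of the path in which the bonds change, the electronic energy at B3LYP-D3(BJ)/def2-SVP in the gas phase stands at 41.2 kcal/mol above the minimum at the reactant end of the path; C9-C5 is 2.08 Å long (bond order 0.67). At 77% of that stretch the path is not yet at its end: the energy there lies 32.3 kcal/mol above the minimum at the product end of the path. The step as a whole carries an 8.9 kcal/mol reaction energy in electronic energy between the minima at the two ends of the path at B3LYP-D3(BJ)/def2-SVP in the gas phase.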